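Start with the groups on the reacting atoms in `C[C:10](=[O:7])[C:6](C1CCCC1)=[C:2]=[O:1].C[CH:4]=[O:3]>>C[C:10]1=[C:6](C2CCCC2)[C:2](=[O:1])[O:3][C@@H:4](C)[O:7]1`.

The step drawn here, read from left to right, is a [4+2] cycloaddition of an alpha-oxoketene with a carbonyl compound to a 1,3-dioxin-4-one.

In `C[C:10](=[O:7])[C:6](=[C:2]=[O:1])C1CCCC1`, the ketene unit is made up of O1, C2 and C6. C6 carries two groups: a cyclopentyl ring, joined through one of its ring carbons, and an acetyl group, whose carbonyl carbon is C10 and whose oxygen is O7. C10 also bears a methyl group. The other molecule, `C[CH:4]=[O:3]`, is acetaldehyde: its carbonyl carbon C4 carries one hydrogen and one methyl group, and its oxygen is O3. Two bonds form: O7-C4 and C2-O3. C4-O3 drops to a single bond. In the acetyl part, O7-C10 drops to a single bond, and C10-C6 rises to a double bond. C6-C2 drops to a single bond. The product `C[C:10]1=[C:6](C2CCCC2)[C:2](=[O:1])[O:3][C@@H:4](C)[O:7]1` has a six-membered ring of C10, C6, C2, O3, C4 and O7. C4 is a stereocentre in it, bearing hydrogen, methyl, O3 and O7, and the product is drawn as one enantiomer.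

One level serves throughout, B3LYP-D3(BJ)/def2-SVP, and the energies are electronic; a barrier is counted from the separated molecules; a solvent model enters by single points alone, on the geometries optimised in the gas phase. In the gas phase this step's barrier is 2.9 kcal/mol; in a conductor-like polarizable continuum model of toluene it is 4.3 kcal/mol, and the shift is +1.4 kcal/mol. With 86 steps of this class counted, the same change of medium shifts the barrier by +1.4 kcal/mol in the median, and by +0.6 kcal/mol to +1.8 kcal/mol in eight of ten; this step belongs to those counted and lies within that span. Should a further step of the class come up, the barrier in the gas phase plus 1.4 kcal/mol serves as the estimate of the one in the conductor-like model of toluene; the margin that goes with the estimate is 0.8 kcal/mol (so far does the span reach from its median); such a margin leaves the continuum model's own error aside; at 0.8 kcal/mol the margin is over half of the median's 1.4 kcal/mol: the rule says which way the barrier shifts rather than how far. For the step at hand, 2.9 kcal/mol plus 1.4 kcal/mol gives 4.3 kcal/mol, the very value computed in the conductor-like model of toluene, to the tenth; without the 1.4 kcal/mol of the rule the gap is 1.4 kcal/mol.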